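Start with what hangs on the ring in `O=[C:7]1[O:6][CH2:9][C@H:4]1OC(F)(F)F`. C4 carries one hydrogen and a trifluoromethoxy group, and it is the stereocentre of the molecule. Next to it stands C7, the carbonyl carbon of the lactone, which bears its carbonyl oxygen and no hydrogen. On the other side of C4 stands C9, a plain methylene carbon with two hydrogens. O6 is the ring oxygen, joined to both C7 and C9. The lactone ring of the drawn reactant has four members. Going around it, one meets C4, C7, O6 and C9. Apart from hydrogen and the carbonyl oxygen, the one substituent on that ring is the trifluoromethoxy group on C4. The whole change as drawn is `O=[C:7]1[O:6][CH2:9][C@H:4]1OC(F)(F)F>>O=[C:7]=[CH:4]OC(F)(F)F.[O:6]=[CH2:9]`. As drawn, from left to right, this step is a [2+2] cycloreversion of a beta-lactone to a ketene and a carbonyl compound.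

Two ring bonds break: C4-C9 and O6-C7. They stand opposite each other in the ring, and cutting both leaves two fragments. One fragment holds C4 and C7, and the other holds O6 and C9. In the first fragment, C4-C7 rises to a double bond. That gives the ketene `O=[C:7]=[CH:4]OC(F)(F)F`, in which C7 has double bonds to C4 and to its carbonyl oxygen. C4 keeps its hydrogen and its trifluoromethoxy group, and the stereocentre there is gone. In the second fragment, C9-O6 rises to a double bond. That gives formaldehyde, `[CH2:9]=[O:6]`, with both hydrogens still on C9. No bond appears between atoms that were apart in the reactant. The trifluoromethoxy group rides along on C4 with its own bonds unchanged, and counting atoms, the reactant splits with nothing gained or lost. The thing to ask of this ring is how far C4-C9 and O6-C7 have come at the saddle point.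

Counted from the minimum at the reactant end of the path, the energies are electronic, at B3LYP-D3(BJ)/def2-SVP in the gas phase; how far a bond has come is measured by the share made of its change in Wiberg bond order from end to end of the path. The barrier comes to 53.7 kcal/mol, the reaction energy to +36.5 kcal/mol. The saddle point in numbers: C4-C9 2.37 Å (bond order 0.28) and O6-C7 1.81 Å (bond order 0.41). The 143 steps of its class, computed alike, have a median of 62% for how far the two breaking bonds have come at the saddle point, and eight of ten lie between 55% and 68%; here it is 67% on the mean: this step lies at the upper edge of that span, within a point of its end. These steps split at their median reaction energy, +25.4 kcal/mol: the less uphill half has its saddle points at a median of 57%, the other half at 65%: in this class the bonds have come less far at the saddle points of the less uphill steps; this step is of the more uphill half. Its class beside two others computed alike, in the order of their median reaction energies; each gives that median and the median of how far the bonds have come at the saddle points: 196 steps of the kind a retro-Diels-Alder loss of dinitrogen from the bicyclic adduct of an azine and an alkene: -35.2 kcal/mol, 39%; 174 steps of the kind a 6 pi electrocyclic ring closure: -22.7 kcal/mol, 40%; this step's own class, 143 steps: +25.4 kcal/mol, 62%. A next step of this step's class has 7 points to allow for around the class's median: eight of ten or more of its steps keep within that; less far the less uphill that next step is.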